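How high is the barrier of this one step, `N#Cc1cc2c(cc1)OC([C@@H](O)[C@@H]2[N:9]1CCC(CC1)=O)(C)C.[CH3:8][Cl:3]>>C(c1ccc2c(c1)[C@@H]([N+:9]1(CCC(CC1)=O)[CH3:8])[C@@H](C(C)(O2)C)O)#N.[Cl-:3]`?

The change drawn is a halide displacement at carbon by a tertiary amine.

The drawing fixes what has to change: the new bond N9-C8 forms, and C8-Cl3 breaks. Which groups sit on the reacting atoms? The substrate carries a six-membered ring made of one nitrogen, four methylene carbons and a ketone carbon. That nitrogen is N9; it has three carbon neighbours and no hydrogen. Two of them are ring methylene carbons. The third neighbour is a ring carbon with one hydrogen; beside it stands a carbon with a hydroxyl group, and the same ring holds an oxygen, a carbon with two methyl groups and two atoms of a benzene ring that bears a cyano group. C8 is the methyl carbon of the chloromethane, and it bears three hydrogens and Cl3. In the product N9 has four carbon neighbours, and Cl3 stands alone as chloride.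

How long are the two bonds at the transition state? The chloromethane has C8-Cl3 at 1.79 Å at the start of the path. The transition state shows 1.92 Å for N9-C8 and 2.37 Å for C8-Cl3 in the transition state. The product has N9-C8 of length 1.50 Å at the path's end.

For the next two questions, bond orders (Wiberg) and charges are from GFN2-xTB. How far has each bond changed at the transition state? The structure there has N9-C8 with a bond order of 0.44 at the transition state and C8-Cl3 with a bond order of 0.47. Which partner gives up charge, and which takes it up? The substrate has given up charge at the saddle point, and the chloromethane has taken up charge at the transition state.

That leaves the height of the step, with one note: counting starts at the isolated molecules, with gas-phase free energy (low modes treated after Grimme, at 298 K and 1 atm), except where stated. The origin of energies and coordinates is a neural network potential named OrbMol v2. The step comes out with a 45.3 kcal/mol barrier. The path began from a single starting conformer. The potential mimics ωB97M-V/def2-TZVPD.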